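Question: for the ring opening `C=C1[CH-:3][C@@H:8](O)[N@@+:6]1(C)O>>C=C(/[CH:3]=[CH:8]\O)[N:6](C)O`, how does the barrier move when the energy of the same stationary points is taken at other levels?

Start from the reactant `C=C1[CH-:3][C@@H:8](O)[N@@+:6]1(C)O` as drawn. It holds a ring of four atoms. N6 carries a formal positive charge, a methyl group and a hydroxyl group, and it is bonded to two ring carbons. One of them is C8, which bears a hydroxyl group and one hydrogen. The other is the ring carbon that carries the methylene group outside the ring. C3 sits between that carbon and C8, bears one hydrogen and has a formal negative charge. The two formal charges thus stand on ring atoms that are both bonded to C8.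

Now the product `C=C(/[CH:3]=[CH:8]\O)[N:6](C)O`. The ring is gone and no formal charge remains. N6-C8 breaks. C8-C3 rises to a double bond. N6 keeps its methyl group, its hydroxyl group and its bond to the carbon with the methylene group, so the product is an open chain of two carbon-carbon double bonds with a hydroxyl group on the C8 end. At the saddle point the reacting atoms form a ring of four atoms.

The saddle point and the minima on both sides of it were optimised at B3LYP-D3(BJ)/def2-SVP, and every other level enters as a single point on these geometries. Three things are open. What does the dispersion term do to the barrier? What does a change of level do to it? How high is the barrier at each level?

An energy needs its convention: the level is B3LYP-D3(BJ)/def2-SVP in the gas phase and the energies are given in electronic energy, unless something else is named; a barrier is counted from the minimum at the reactant end of the path.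

On the dispersion term the calculation gives that at B3LYP-D3(BJ)/def2-SVP, in electronic energy, the D3(BJ) dispersion term moves the barrier, counted from the minimum at the reactant end of the path, by 0.1 kcal/mol, which counts as about the same.

On the change of level it gives that going from B3LYP-D3(BJ)/def2-SVP to ωB97M-V/def2-TZVP//B3LYP-D3(BJ)/def2-SVP, in electronic energy in the gas phase, raises the barrier, counted from the minimum at the reactant end of the path, by 2.4 kcal/mol.

As for the heights themselves, the calculation gives that the barrier in electronic energy above the minimum at the reactant end of the path in the gas phase, always with the saddle point and the minima on both sides as optimised at B3LYP-D3(BJ)/def2-SVP, comes to 8.4 kcal/mol at B3LYP-D3(BJ)/def2-SVP, 8.2 kcal/mol at B3LYP/def2-SVP and 10.8 kcal/mol at ωB97M-V/def2-TZVP.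

What remains is the energy between the two ends of the path, and at the geometry's own level the calculation gives a reaction energy in electronic energy between the minima at the two ends of the path at B3LYP-D3(BJ)/def2-SVP in the gas phase that comes to -49.2 kcal/mol.

With the dispersion term left out it gives a reaction energy in electronic energy between the minima at the two ends of the path at B3LYP/def2-SVP//B3LYP-D3(BJ)/def2-SVP in the gas phase that comes to -49.5 kcal/mol.

The remaining level gives a reaction energy in electronic energy between the minima at the two ends of the path at ωB97M-V/def2-TZVP//B3LYP-D3(BJ)/def2-SVP in the gas phase that comes to -45.5 kcal/mol.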